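We put the step on the board, `[Pd:5]<-1(<-[CH2:3]=[CH:4]1C(OC)=O)(<-[P:2](C(C)C)(C(C)C)C(C)C)([c:6]1cc2c(c(c([nH]c2cc1OC)C)-c1ccc(N(C)C)cc1)=O)[Br:1]>>[Pd:5]<-1([Br:1])([C@@H:4]([CH2:3][c:6]12cc1c(c(-c3ccc(N(C)C)cc3)c([nH]c1cc2OC)C)=O)C(OC)=O)<-[P:2](C(C)C)(C(C)C)C(C)C`, and walk in from the dimethylamino end. From that group we pass through a benzene ring into a quinolone core carrying a methyl group, a ketone and a ring nitrogen with its hydrogen, then on past a methoxy group to C6, which is bonded to Pd5. The ligands of Pd5 at the start include triisopropylphosphine and bromide. The alkene C4-C3 holds to Pd5 side-on and carries a methyl ester on C4. The step is an insertion of an alkene into a bond between palladium and an aryl carbon. As drawn, C6-C3 forms, Pd5-C3 breaks and Pd5-C6 loosens. Both energies and geometries were taken from OrbMol v2 (a neural network potential). At the start C6 stands across Pd5 from Br1, at the end C4 from P2; forms with the ligands rearranged were not computed. At the start the alkene already lies in the plane of the other ligands, and the cost of turning it from an upright form is not counted. The earlier and later steps of the cycle were left out. C6 stays on Pd5 at the end in a looser hold, drawn as an arrow.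

The forecaster had the drawing, the kind of step, the method and a note on the starting form, but no number. The forecaster read the step as C6 migrating onto C3, the unsubstituted end of the alkene, which left the metal on C4, the favourable placement for an electron-poor alkene. It judged that the ester stabilised the start somewhat through back-donation but suited an electron-rich migrating aryl group, and that the methoxy group and ring nitrogen helped C6 move. It counted some crowding from the methoxy group beside C6 and from the phosphine, and it let the bromide gain as C6 left. It reasoned that a neutral complex, with a metal less electrophilic than in a cationic one, pointed to a moderate barrier. It judged that trading a metal-aryl bond and an alkene pi bond for a carbon-carbon sigma bond and a metal-alkyl bond was clearly downhill, though the under-coordinated product, only partly relieved by contact with the aryl ipso carbon or an ester oxygen, held back the gain. It pictured a fairly typical saddle point, with Pd5-C6 only slightly stretched, as the aryl group stayed attached through its ipso carbon while migrating.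

Now we turn to the calculation, and we take the distances first. C6-C3 runs from 2.67 Å before the step to 1.98 Å at the saddle and to 1.52 Å after the step. On C6-C3 at the saddle the forecaster offered 2.04 Å, which is 0.06 Å too long. Before the step Pd5-C6 is 2.03 Å, at the transition state 2.12 Å. For Pd5-C6 in the transition state the guess stood at 2.09 Å, 0.03 Å too short. At the saddle point Pd5-C3 stands at 2.40 Å; it is 2.44 Å before the step and 2.72 Å after the step. Pd5-C4 passes from 2.15 Å at the saddle to 2.06 Å after the step. Before the step C4-C3 is 1.35 Å, at the transition state 1.42 Å, after the step 1.52 Å. Pd5-P2 runs from 2.29 Å before the step to 2.34 Å in the transition state and to 2.43 Å after the step. The angle C6-Pd5-C4 passes from 105° before the step to 87° in the transition structure. OrbMol v2 was fitted to ωB97M-V/def2-TZVPD; a small network trained at this level on similar steps corrected its electronic energies. Pd5-Br1 measures 2.48 Å in the transition state, against 2.53 Å before the step and 2.46 Å after the step. The measure is gas-phase electronic energy, from the starting form, unless said otherwise. We find a saddle point 10.0 kcal/mol above the start in electronic energy. The barrier belongs to a single starting conformer. The forecast of 14.0 kcal/mol for the barrier in electronic energy came out 4.0 kcal/mol too high. Thermal terms come from the uncorrected potential. We write down 10.4 kcal/mol as the free energy of activation at 298 K and one atmosphere (low modes after Grimme). We also note an activation barrier of 23.0 kcal/mol in electronic energy for the way back. Counted from the start, the final form is 13.0 kcal/mol lower in electronic energy. In free energy at 298 K, the end minus the start is -13.5 kcal/mol. For the end minus the start in electronic energy the guess stood at -11.0 kcal/mol, 2.0 kcal/mol too high.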